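The forecaster reasoned from `O=C/[C:7](=[CH:8]\COC[CH:1]=[CH2:2])[CH:3]=[CH2:6]>>O=C[C:7]1=[CH:3][CH2:6][CH2:2][C@H:1]2COC[C@@H:8]21` that the ether link between C8 and C1 would hold the diene and the alkene close to each other.

As drawn, from left to right, this step is an intramolecular Diels-Alder reaction.

The diene runs from C6 through C3 and C7 to C8, the alkene is the terminal pair C1 and C2, and an aldehyde group sits on C7. Two bonds form, C8-C1 and C6-C2. C7-C3 rises to a double bond, while C8-C7, C3-C6 and C1-C2 each drop to a single bond. The product as drawn holds a six-membered carbocycle fused to a five-membered ring that contains the ether oxygen. The path in question has a trans ring fusion.

How high should the barrier be? The forecaster reasoned that the aldehyde on C7 would lower the frontier orbitals of the diene. It judged that the alkene carried no activating group and that the pairing was mismatched in polarity. Without the tether the reaction would be slow. The tether should make up for that by holding the two ends close, but the short link should also force a tight geometry. A trans fusion of the two rings should put a torsional cost into the tether. The forecaster concluded that this path would lie above the same reaction free of that cost.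

How long should the two forming bonds be at the transition state? The forecaster argued that C8 and C1 were already linked through the tether and that their approach was pre-organized. It expected C8-C1 to be the more advanced bond and the shorter one, with the terminal C6-C2 bond trailing at a greater distance. It also reasoned that the aldehyde on C7 would polarize the diene and leave C8 the more electron-poor end.

Where along the path should the saddle point stand? The forecaster pictured both bonds still longer than final single bonds. It pictured the pi systems clearly reorganizing as well. It concluded that the transition state would lie roughly midway, neither early nor late.

Now the climb itself. Unless something else is named, barriers are counted from the minimum at the reactant end of the path and given in electronic energy, in the gas phase, at M06-2X/def2-TZVP//B3LYP-D3(BJ)/def2-SVP. The calculation arrives at a barrier of 18.8 kcal/mol at M06-2X/def2-TZVP//B3LYP-D3(BJ)/def2-SVP in the gas phase, in electronic energy, above the minimum at the reactant end of the path. The blind forecast of 30.0 kcal/mol for the barrier in electronic energy above the minimum at the reactant end of the path at M06-2X/def2-TZVP//B3LYP-D3(BJ)/def2-SVP in the gas phase was 11.2 kcal/mol too high. The step as a whole comes to a reaction energy of -43.3 kcal/mol at M06-2X/def2-TZVP//B3LYP-D3(BJ)/def2-SVP in the gas phase, in electronic energy, between the minima at the two ends of the path.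

Next, the geometry of the saddle point. The optimised structure has C8-C1 at 2.15 Å at the transition state. For this distance, the forecast of 2.15 Å for C8-C1 was exactly right, which counts as a hit. The remaining forming bond appears as C6-C2 at 2.40 Å. The forecast of 2.35 Å for C6-C2 was 0.05 Å too short, which counts as a hit. The finished rings carry C8-C1 at 1.53 Å at the product end of the path and C6-C2 at 1.54 Å.

What motion carries the system across? The saddle point has a single imaginary frequency of 414i cm-1. Of the stretching of the two forming bonds in the imaginary mode, C8-C1 makes up 46%. Along the path the bonds change in one stage.

How far have the bonds come at the top of the climb? The bond orders are of Wiberg's kind, in the IAO basis and the charges are IAO charges, at B3LYP-D3(BJ)/def2-SVP. The forming pair stands with C8-C1 with a bond order of 0.36 at the transition state and C6-C2 with a bond order of 0.30. The old diene framework shows C7-C3 with a bond order of 1.29, C8-C7 with a bond order of 1.39 and C3-C6 with a bond order of 1.59. The alkene carbons have C1-C2 with a bond order of 1.53. C8-C1 has made 37% of its change in bond order, and C6-C2 has made 30% of its change in bond order. On average the two forming bonds stand at 33% of their change in bond order. The blind forecast that the transition state would be central does not hold: the saddle point is early.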